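Start with the drawing of `O[C:9]1=[N:2]C[CH:3]=[N:8]N1`. It is one six-membered ring. C9 carries a hydroxyl group, is double-bonded to N2 and is also bonded to a ring nitrogen that bears a hydrogen. That nitrogen is the neighbour of N8, and N8 is double-bonded to C3, a carbon with one hydrogen. A methylene group links C3 back to N2. The two double bonds of the ring thus lie opposite each other, each made of one carbon and one nitrogen.

The product `O[C@:9]12N[N:8]1[C@H:3]1C[N:2]21` keeps every atom and every ring bond but adds two links across the ring. C9-N8 forms and C3-N2 forms. In the same step C9-N2 drops to a single bond, and C3-N8 drops to a single bond as well. The result, as drawn, is a cage of small rings: C9, N8 and the nitrogen with the hydrogen make a three-membered ring, C3, N2 and the methylene carbon make another, and C9, N8, C3 and N2 make a four-membered ring between them. The hydroxyl group stays on C9.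

At the saddle point the reacting atoms C9, N8, C3 and N2 form a ring of four atoms. How high is the climb to that point, and how much does the figure move when the same structures are handed to another level?

A word on conventions comes before any figure: unless something else is named, an energy here is an electronic energy at B3LYP-D3(BJ)/def2-SVP in the gas phase, and a barrier is counted from the minimum at the reactant end of the path. For this step the optimised structures give a barrier of 104.9 kcal/mol in electronic energy above the minimum at the reactant end of the path at B3LYP-D3(BJ)/def2-SVP in the gas phase. The cage itself comes out with a reaction energy of 86.9 kcal/mol in electronic energy between the minima at the two ends of the path at B3LYP-D3(BJ)/def2-SVP in the gas phase.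

Now the other levels, one name after another. On the geometries optimised at B3LYP-D3(BJ)/def2-SVP, the saddle point's and those of the minima on both sides, the barrier in electronic energy above the minimum at the reactant end of the path in the gas phase comes to 104.9 kcal/mol at B3LYP-D3(BJ)/def2-SVP, 104.3 kcal/mol at B3LYP/def2-SVP, 97.1 kcal/mol at M06-2X/def2-TZVP and 96.3 kcal/mol at ωB97M-V/def2-TZVP. Taking the dispersion-free relative of the starting level as the opening comparison, set against B3LYP-D3(BJ)/def2-SVP, B3LYP/def2-SVP//B3LYP-D3(BJ)/def2-SVP moves the barrier, counted from the minimum at the reactant end of the path, by 0.7 kcal/mol, which counts as about the same, both in electronic energy in the gas phase. Next in line, set against B3LYP-D3(BJ)/def2-SVP, M06-2X/def2-TZVP//B3LYP-D3(BJ)/def2-SVP lowers the barrier, counted from the minimum at the reactant end of the path, by 7.9 kcal/mol, both in electronic energy in the gas phase. For the cage this level yields a reaction energy of 76.7 kcal/mol in electronic energy between the minima at the two ends of the path at M06-2X/def2-TZVP//B3LYP-D3(BJ)/def2-SVP in the gas phase. As for the remaining level, set against B3LYP-D3(BJ)/def2-SVP, ωB97M-V/def2-TZVP//B3LYP-D3(BJ)/def2-SVP lowers the barrier, counted from the minimum at the reactant end of the path, by 8.7 kcal/mol, both in electronic energy in the gas phase. Its figure for the cage is a reaction energy of 78.0 kcal/mol in electronic energy between the minima at the two ends of the path at ωB97M-V/def2-TZVP//B3LYP-D3(BJ)/def2-SVP in the gas phase.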